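What changes between these two molecules, bond by bond, and what should I allow for in the barrier of this step?

Start with what sits on the reacting atoms in `[CH:7]#[N+:4][CH2-:8].C/[CH:3]=[CH:2]/C>>C[C@@H:3]1[CH:7]=[N:4][CH2:8][C@H:2]1C`. C7 carries one hydrogen, C8 carries two, and C2 and C3 each carry one hydrogen and one methyl group. The step drawn here, read from left to right, is a 1,3-dipolar cycloaddition of a nitrile ylide to an alkene.

Take the ylide. It is a chain of three heavy atoms, C7, N4 and C8, with N4 in the middle. C7 is bound to N4 by a triple bond, N4 is bound to C8 by a single bond, and the formal charges are plus on N4 and minus on C8. C7 and C8 are the two ends of the chain, and hydrogen is all they bear.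

Now the alkene. It has four carbons in a row, and the double bond lies between the two inner ones, C3 and C2. The two methyl groups are drawn trans across that double bond, and the molecule carries no formal charge.

Which atom meets which? The labels pair them: C7 bonds to C3, and C8 bonds to C2. So two bonds form, C7-C3 and C8-C2, each joining an end of the ylide to a carbon of the alkene. C3-C2 drops to a single bond.

The product is free of formal charges. New in it is a five-membered ring of one nitrogen and four carbons, in which the carbon-nitrogen triple bond of the ylide has become a double bond. C3 and C2 are now stereocentres, each bearing its methyl group and one hydrogen.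

Electronic energies in the gas phase, barriers from the separated molecules; both levels on geometries from B3LYP-D3(BJ)/def2-SVP. -6.5 kcal/mol: by so much this step's barrier moves from B3LYP/def2-SVP, 14.4 kcal/mol, to B3LYP-D3(BJ)/def2-SVP, 7.9 kcal/mol. That move has a median of -7.1 kcal/mol in its class (104 steps computed alike) and runs from -8.1 kcal/mol to -6.3 kcal/mol in eight of ten: this step lies inside that span. Add the class's median to a barrier at B3LYP/def2-SVP: in eight of ten or more of these steps the sum lay within 1.0 kcal/mol of the barrier at B3LYP-D3(BJ)/def2-SVP; on a next step of the class allow for as much. For this step the sum is 7.3 kcal/mol and the barrier at B3LYP-D3(BJ)/def2-SVP 7.9 kcal/mol: 0.6 kcal/mol apart, within the allowance; with nothing added the two barriers lie 6.5 kcal/mol apart; this step is one of the 104 steps counted.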